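`[H]/[N:6]=[CH:1]/C.N[C:5](O)=[O:7]`

A methyl group and a hydrogen sit on C1 of ethanimine, `[H]/[N:6]=[CH:1]/C`, whose N6 carries one hydrogen, and an amino group and a hydroxyl group sit on C5 of carbamic acid, `N[C:5](=[O:7])O`, whose O7 is a carbonyl oxygen with no further substituent. The reaction as drawn is `[H]/[N:6]=[CH:1]/C.N[C:5](O)=[O:7]>>C[CH:1]1[O:7][C:5](N)(O)[NH:6]1`. A carbon-nitrogen bond forms, a carbon-oxygen bond forms, a carbon-nitrogen double bond becomes a single bond and a carbon-oxygen double bond becomes a single bond: this step and the other members of its class, steps that start from two molecules, taken from a public data set and computed anew, share this pattern of bonds. The sorting looks at the changing bonds and at which of them share an atom, at nothing beyond in the molecules; the members hold up to 9 non-hydrogen atoms. The two molecules are neutral as drawn, and each brings one double bond to the step: C1-N6 in the imine, C5-O7 in the acid. The imine nitrogen N6 is joined to the carbonyl carbon C5: N6-C5 forms. The imine carbon C1 is joined to the carbonyl oxygen O7: C1-O7 forms. In the same step C1-N6 drops to a single bond and C5-O7 drops to a single bond. At the saddle point the reacting atoms form a ring of four atoms. New in the product is a four-membered ring closed by the two new bonds; C1 and C5 each now bear four different groups, with the methyl group and a hydrogen on C1 and the amino and hydroxyl groups on C5 beside the ring atoms N6 and O7. Electronic energies in the gas phase, barriers from the separated molecules; both levels on geometries from B3LYP-D3(BJ)/def2-SVP. From M06-2X/def2-TZVP to ωB97M-V/def2-TZVP this step's barrier goes from 51.7 kcal/mol to 50.6 kcal/mol: by -1.1 kcal/mol. Over 88 steps of the class, computed alike, that change has a median of -1.5 kcal/mol; its middle eight tenths run from -2.3 kcal/mol to -0.9 kcal/mol: this step lies inside that span. What carries over to a next step computed alike is the barrier at M06-2X/def2-TZVP plus the class's median, with an allowance of 0.8 kcal/mol, as an estimate of the barrier at ωB97M-V/def2-TZVP: it held in eight of ten or more of these steps. Two distances for this step: 1.1 kcal/mol between its barriers at M06-2X/def2-TZVP and at ωB97M-V/def2-TZVP as they stand, 0.4 kcal/mol once the median is added (50.2 kcal/mol): the latter is within the allowance. This step is itself among the 88 steps counted.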